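`Cl[C:9]#[N+:3][O-:6].O=C1C=C(Cl)C(=O)[CH:7]=[CH:2]1`

Notes to self on the ring in which everything happens: five atoms, C9, N3, O6, C7 and C2. Three of them come from `Cl[C:9]#[N+:3][O-:6]`, where C9 carries a chlorine and is drawn with a triple bond to N3, and N3 carries O6 with the formal negative charge. The other two, C7 and C2, are the unsubstituted alkene carbons of `O=C1C=C(Cl)C(=O)[CH:7]=[CH:2]1`; the other ring alkene of that molecule bears the chlorine and stays as it is drawn. The product is `O=C1C=C(Cl)C(=O)[C@H:7]2[O:6][N:3]=[C:9](Cl)[C@@H:2]12`, with the new five-membered ring fused onto the six-membered one.

Reading the bond changes off the drawings. C9-C2 forms and O6-C7 forms. C9-N3 drops to a double bond. C2-C7 drops to a single bond. O6-N3 is drawn single on both sides, so I give it nothing here.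

Questions to carry along the path. Where do the atoms of the two new bonds stand near the reactant end? Where does the transition state lie? How high is it? Do the bonds change in a single sweep or in separate phases? And what do C9-C2 and O6-C7 look like on the product side of the top?

Conventions, so I do not mix things up when I come back to this: unless something else is named, an energy here is an electronic energy at B3LYP-D3(BJ)/def2-SVP in the gas phase, and a barrier is counted from the complex of the two partners. Also, the bond orders are of Wiberg's kind, in the IAO basis and the charges are IAO charges.

Start at the reactant end and look at the two gaps that have to close, carbon to carbon and oxygen to carbon. In the computed path, 2% into the stretch of the path in which the bonds change, the electronic energy at B3LYP-D3(BJ)/def2-SVP in the gas phase stands at 4.8 kcal/mol above the complex of the two partners; C9-C2 is 2.60 Å long (bond order 0.06), O6-C7 is 2.60 Å long (0.06).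

Next thing to locate is the top. According to the calculation, the transition state comes at 32% of the stretch of the path in which the bonds change. On its character, judged by how far the bond changes have come, the transition state is early. At the saddle point itself the two contacts are worth writing down: 32% into the stretch of the path in which the bonds change, the electronic energy at B3LYP-D3(BJ)/def2-SVP in the gas phase stands at 8.9 kcal/mol above the complex of the two partners; C9-C2 is 2.22 Å long (bond order 0.26), O6-C7 is 2.34 Å long (0.20).

The height, then. The path's own level yields a barrier in electronic energy above the complex of the two partners at B3LYP-D3(BJ)/def2-SVP in the gas phase that comes to 8.9 kcal/mol. A single point on the same geometry has a barrier in electronic energy above the complex of the two partners at ωB97M-V/def2-TZVP//B3LYP-D3(BJ)/def2-SVP in the gas phase that comes to 12.0 kcal/mol.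

On the question of sweep or phases, along the path the bonds change in one stage. For each new bond I also want the place of its midpoint. For the carbon-carbon bond, C9-C2 reaches half of its change at 48% of the stretch of the path in which the bonds change. For the oxygen-carbon bond, O6-C7 reaches half of its change at 59% of that stretch.

Now move past both of those marks toward the product and look again at the same two contacts and at the energy. There, 73% into the stretch of the path in which the bonds change, the electronic energy at B3LYP-D3(BJ)/def2-SVP in the gas phase stands at 10.3 kcal/mol below the complex of the two partners; C9-C2 is 1.70 Å long (bond order 0.81), O6-C7 is 1.96 Å long (0.59).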